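Which groups sit on the reacting atoms? The reaction as drawn for the dimethylcarbamoyl member is `[CH2:4]=[O+:7][O-:3].CN(C)C(=O)[CH:2]=[CH2:6]>>CN(C)C(=O)[C@H:2]1[O:3][O:7][CH2:4][CH2:6]1`. On one side stands `[CH2:4]=[O+:7][O-:3]`, three heavy atoms in a row: a methylene carbon C4, a central oxygen O7 with the positive charge, and a terminal oxygen O3 with the negative charge. On the other side stands `CN(C)C(=O)[CH:2]=[CH2:6]`, whose double bond joins C2 and C6. C6 carries two hydrogens and nothing else. C2 carries one hydrogen and the dimethylcarbamoyl group, attached through its carbonyl carbon.

What happens to these atoms in every member? C4-C6 forms and O3-C2 forms. C4-O7 drops to a single bond, and C6-C2 drops to a single bond. The two new bonds lie at opposite ends of the three-atom partner: its carbon end meets the alkene carbon with two hydrogens, and its negatively charged oxygen meets the alkene carbon with the group. The product as drawn, `CN(C)C(=O)[C@@H]1CCOO1`, has a five-membered ring of three carbons and two neighbouring oxygens, and the dimethylcarbamoyl group stays outside that ring as a substituent.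

What differs from member to member? The three-atom partner is the same in all ten, and only the group on C2 changes. That group sits directly on a reacting atom. Seven members carry a phenyl ring with one substituent, and the place of that substituent sorts them. The 2-methoxyphenyl member, `[CH2:6]=[CH:2]c1ccccc1OC`, has its methoxy group at the ortho position, beside the ring carbon that bears C2. The 3-fluorophenyl, 3-chlorophenyl and 3-methoxyphenyl members have theirs at the meta position. The 4-bromophenyl, 4-(methylthio)phenyl and 4-acetylphenyl members have theirs at the para position, opposite that ring carbon. Two members have an atom other than carbon in the ring itself. The 4-pyridyl member, `[CH2:6]=[CH:2]c1ccncc1`, has a six-membered ring with nitrogen opposite the carbon that bears C2, and the 2-furyl member, `C=Cc1ccco1`, has a five-membered ring with oxygen right beside that carbon. The dimethylcarbamoyl member stands apart, with a group that has no ring at all.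

Three questions are open now. Does a carbonyl carbon directly on C2 give a barrier of its own? Do the ortho, meta and para members fall into separate groups? Does a ring with nitrogen or oxygen stand apart from the phenyl rings?

How high are the barriers, then? What follows is electronic energy at ωB97M-V/def2-TZVP on geometries from B3LYP-D3(BJ)/def2-SVP in the gas phase wherever nothing else is named, with each barrier counted from the separated molecules. With the carbonyl group on C2 and a ring with para bromine, the barrier in electronic energy above the separated molecules at ωB97M-V/def2-TZVP//B3LYP-D3(BJ)/def2-SVP in the gas phase for the 4-bromophenyl member, -3.8 kcal/mol, is higher than that for the dimethylcarbamoyl member, -7.4 kcal/mol. With a meta fluorine and an ortho methoxy group, the barrier in electronic energy above the separated molecules at ωB97M-V/def2-TZVP//B3LYP-D3(BJ)/def2-SVP in the gas phase for the 3-fluorophenyl member, -3.7 kcal/mol, and that for the 2-methoxyphenyl member, -4.4 kcal/mol, are about the same. With a para methylthio group and a meta methoxy group, the barrier in electronic energy above the separated molecules at ωB97M-V/def2-TZVP//B3LYP-D3(BJ)/def2-SVP in the gas phase for the 4-(methylthio)phenyl member, -3.7 kcal/mol, and that for the 3-methoxyphenyl member, -3.6 kcal/mol, are about the same. With nitrogen in the ring and a para acetyl group, the barrier in electronic energy above the separated molecules at ωB97M-V/def2-TZVP//B3LYP-D3(BJ)/def2-SVP in the gas phase for the 4-pyridyl member, -3.6 kcal/mol, and that for the 4-acetylphenyl member, -3.7 kcal/mol, are about the same. With a meta chlorine and oxygen in the ring, the barrier in electronic energy above the separated molecules at ωB97M-V/def2-TZVP//B3LYP-D3(BJ)/def2-SVP in the gas phase for the 3-chlorophenyl member, -3.9 kcal/mol, and that for the 2-furyl member, -3.3 kcal/mol, are about the same. The ten members span a range of 4.1 kcal/mol between the lowest and the highest value of the barrier in electronic energy above the separated molecules at ωB97M-V/def2-TZVP//B3LYP-D3(BJ)/def2-SVP in the gas phase in the series.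

How far have the two new bonds come at the saddle point? Bond orders are Wiberg bond orders in the IAO basis, at B3LYP-D3(BJ)/def2-SVP. The transition state is early in all ten members. The optimised geometry with the carbonyl group on C2 has C4-C6 at 2.48 Å and O3-C2 at 2.49 Å at the transition state of the dimethylcarbamoyl member. There, C4-C6 stands at 19% of its change in bond order, and O3-C2 stands at 14% of its change in bond order. With oxygen in the ring beside C2, the geometry has C4-C6 at 2.47 Å and O3-C2 at 2.59 Å at the transition state of the 2-furyl member. Here, C4-C6 stands at 19% of its change in bond order, and O3-C2 stands at 11% of its change in bond order.

Which other quantity changes from member to member along with the barrier? Take the energy of the whole step, from the separated molecules to the five-membered ring. In rising order of the reaction energy in electronic energy between the separate, relaxed molecules of the two sides at ωB97M-V/def2-TZVP//B3LYP-D3(BJ)/def2-SVP in the gas phase: the 2-methoxyphenyl member, -72.2 kcal/mol, and the dimethylcarbamoyl member, -72.0 kcal/mol, about the same; the 3-methoxyphenyl member, -70.7 kcal/mol, and the 4-acetylphenyl member, -70.4 kcal/mol, and the 4-pyridyl member, -70.4 kcal/mol, and the 3-fluorophenyl member, -70.3 kcal/mol, and the 3-chlorophenyl member, -70.2 kcal/mol, and the 4-bromophenyl member, -70.1 kcal/mol, and the 4-(methylthio)phenyl member, -70.0 kcal/mol, about the same; the 2-furyl member, -68.1 kcal/mol.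

Does the reaction energy go along with the barrier here?

Among the ten members, in every pair that differs in both, the lower barrier in electronic energy above the separated molecules at ωB97M-V/def2-TZVP//B3LYP-D3(BJ)/def2-SVP in the gas phase goes with the lower reaction energy between the separate, relaxed molecules of the two sides; in one further pair the barrier differs though the reaction energy does not.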